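The bonds that form and break belong to the step `[Pd+:3]<-1<-2(<-[P:2](C)(c3c(cccc3)[P:1]1(C)C)C)(<-[CH:5](C#N)=[CH2:4]2)[c:6]1ccc(cn1)CN1C(=O)/C(NCC1)=N\C#N>>[Pd+:3]<-1<-23(<-[c:6]4([CH2:4][C@H:5]3C#N)[cH]2cc(CN2C(/C(=N\C#N)NCC2)=O)cn4)<-[P:1](C)(C)c2c([P:2]1(C)C)cccc2`. As drawn, C6-C4 forms, Pd3-C4 breaks, Pd3-C6 loosens and C5-C4 drops from a double to a single bond. OrbMol v2 (a neural network potential) yielded the structures and energies. Arrows mark atoms through which ligands lend electrons to the metal, and neighbouring carbons with arrows are held side-on as one unit. What sits on the metal? The ligands of Pd3 at the start include bis(dimethylphosphino)benzene. Beside that chelate, Pd3 holds the alkene C5-C4, with a nitrile group on C5, and the carbon C6 of a pyridine ring, where C6 is bonded to the ring nitrogen. Through a methylene link, the pyridine also carries the nitrogen of a saturated ring bearing a carbonyl group and a cyanoimine group. The step is an insertion of an alkene into a bond between cationic palladium and an aryl carbon. Which atoms stand across the metal from the phosphorus atoms? At the start C6 stands across Pd3 from P2, at the end C5 from P1; forms with the ligands rearranged were not examined. Does the account include bringing the alkene into place? At the start the alkene already lies in the plane of the other ligands, and the cost of turning it from an upright form is not counted. How far has the new bond come at the transition state? C6-C4 stands at 2.03 Å at the saddle point, against 2.57 Å before the step and 1.51 Å after the step. Does the aryl carbon keep its hold on the metal? Before the step Pd3-C6 is 2.07 Å, at the transition state 2.14 Å. And what of C4 on the metal? At the saddle point Pd3-C4 reads 2.27 Å; it is 2.29 Å before the step and 2.74 Å after the step. What happens at the other alkene carbon? Pd3-C5 is 2.14 Å at the saddle and 2.10 Å after the step, and C5-C4 runs from 1.37 Å through 1.43 Å at the saddle to 1.53 Å. How does the chelate respond? Before the step Pd3-P2 is 2.36 Å, at the saddle point 2.29 Å, after the step 2.24 Å, and the angle P2-Pd3-P1 passes from 84° through 85° in the transition structure to 86°. In the end drawing, C4 is a methylene carbon between C5 and C6, and C5 carries the nitrile group and its bond to Pd3. What becomes of the pyridine ring? At the end the ring that moved is held side-on by Pd3, through C6 and a neighbouring carbon, drawn as two arrows. How much does the step cost? OrbMol v2 imitates ωB97M-V/def2-TZVPD, and a small network taught at that level on similar steps corrected the electronic energies. The complex holds one positive charge in all, with no counterion. Gas-phase electronic energy is meant, measured from the starting minimum. The energy profile opens with a climb of 5.3 kcal/mol to the saddle point. A single initial conformer lies behind the barrier. The step ends 20.4 kcal/mol below its start.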